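At the reactant end of the path, before any bond has started to change, two separate molecules are present, and every atom has the neighbours it has as drawn. The reaction is `C1CC([C:8]#[N+:3][S-:6])C1.CC(C)(C)[C:2]#[CH:9]>>CC(C)(C)[c:2]1[s:6][n:3][c:8](C2CCC2)[cH:9]1`. As drawn, from left to right, this step is a 1,3-dipolar cycloaddition of a nitrile sulfide to an alkyne.

The nitrile sulfide `C1CC([C:8]#[N+:3][S-:6])C1` has a chain of three reacting atoms: C8, N3 and S6. C8-N3 is drawn as a triple bond, and a single sulfur-nitrogen bond leads on to S6. The formal charges are positive on N3 and negative on S6. C8 carries a cyclobutyl group, a four-membered carbon ring attached through its one methine carbon; the other three ring atoms are methylene carbons. The alkyne `CC(C)(C)[C:2]#[CH:9]` has the triple bond C9-C2 at the end of its chain. Its two carbons bear different groups: C9 carries a hydrogen, and C2 carries a tert-butyl group, whose central carbon holds three methyl groups.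

Two new bonds are needed to link these molecules. C8-C9 forms between the carbon of the nitrile sulfide and the hydrogen-bearing alkyne carbon. S6-C2 forms between the sulfur and the alkyne carbon that carries the tert-butyl group. Each molecule therefore uses both of its end atoms, and the two new bonds span the same pair of molecules. No drawn bond breaks: the atoms of C8-N3 stay bonded, and so do the atoms of C9-C2. Each of these two bonds is a triple bond in the reactants and a ring bond of the product as drawn. The sulfur-nitrogen bond also stays in place and becomes a ring bond.

The product `CC(C)(C)[c:2]1[s:6][n:3][c:8](C2CCC2)[cH:9]1` is an isothiazole, a five-membered ring with sulfur and nitrogen as neighbours. Read around this ring, the atoms run S6, N3, C8, C9, C2 and back to S6. The cyclobutyl group now stands on C8, next to N3. The tert-butyl group stands on C2, next to S6. C9 lies between these two substituted carbons and keeps its hydrogen. The cyclobutyl ring and the tert-butyl group come through the step with their own atoms bonded as in the reactants.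

Energies are electronic, at B3LYP-D3(BJ)/def2-SVP in the gas phase, counted from the complex of the two partners; how far a bond has come means the share made of its change in Wiberg bond order between the path's two ends. The barrier comes to 13.3 kcal/mol, the reaction energy to -73.0 kcal/mol. The saddle point has C8-C9 at 2.22 Å (bond order 0.25) and S6-C2 at 2.99 Å (bond order 0.18). On the mean the two forming bonds have come 18% of their way at the saddle point; the 205 steps of its class computed alike show a median of 18%, eight of ten between 16% and 20%: this step lies inside that span. Of these steps the half with a reaction energy of -75.4 kcal/mol or under has its saddle points at a median of 17%, the other half at 19%: in this class the bonds have come less far at the saddle points of the more downhill steps; this step is of the less downhill half. Three classes, computed alike and ordered by their median reaction energies, each with that median and, behind it, the median of how far the bonds have come at its saddle points: this step's class, 205 steps: -75.4 kcal/mol, 18%; a ring closure of an alpha-diazoimine to a 1,2,3-triazole, 54 steps: -22.4 kcal/mol, 20%; a Diels-Alder reaction of an azine with an alkene, 210 steps: -7.0 kcal/mol, 42%. In this step's class the bonds have come within 2 points of the class's median in eight of ten or more of the steps: so much to allow for on a next step of the class; less far the more downhill that next step is. At the more reliable ωB97M-V/def2-TZVP the median reaction energy for this step's class would be about -83 kcal/mol in place of -75.4 kcal/mol. At ωB97M-V/def2-TZVP the median reaction energy for the Diels-Alder reaction of an azine with an alkene would be about -13 kcal/mol in place of -7.0 kcal/mol.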